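`CCC(=O)[C:2](=[CH2:1])[CH2:7][O:3][C:8]#[N:9]`

The ring in which the bonds change has six atoms, C1, C2, C7, O3, C8 and N9, in the step `CCC(=O)[C:2](=[CH2:1])[CH2:7][O:3][C:8]#[N:9]>>CCC(=O)[C:2]([CH2:1][N:9]=[C:8]=[O:3])=[CH2:7]`. The step drawn here, read from left to right, is a [3,3]-sigmatropic rearrangement of an allylic cyanate or thiocyanate to an isocyanate or isothiocyanate. In the reactant, `[CH2:1]=[C:2]([CH2:7][O:3][C:8]#[N:9])C(=O)CC`, a chain runs from the methylene end C1 through its double bond to C2, on to the methylene carbon C7 and then to O3. O3 carries the cyano carbon C8, which is triple-bonded to N9. C2 also bears the ketone carbonyl with its ethyl group, and this group stands outside the ring. To reach the product, `[CH2:7]=[C:2]([CH2:1][N:9]=[C:8]=[O:3])C(=O)CC`, N9-C1 forms and O3-C7 breaks. The other ring bonds change as well: C2-C1 drops to a single bond, C7-C2 rises to a double bond, and C8-O3 rises to a double bond. N9-C8, drawn triple in the reactant, is drawn double in the product. How high does the saddle point of this step lie above the reactant? How does that number move when the level of theory changes and the structures stay fixed? Where does the step end in energy? The setting, unless another is named: electronic energy, ωB97M-V/def2-TZVP//B3LYP-D3(BJ)/def2-SVP, the gas phase; a barrier is measured from the reactant at its lowest located minimum. Here the step has an 18.7 kcal/mol barrier in electronic energy above the reactant at its lowest located minimum at ωB97M-V/def2-TZVP//B3LYP-D3(BJ)/def2-SVP in the gas phase. One saddle point can carry several barriers, and varying the level alone produces a series of them. Keeping the structures of the saddle point and of the minima on both sides as B3LYP-D3(BJ)/def2-SVP gave them, the barrier in electronic energy above the reactant at its lowest located minimum in the gas phase is 15.2 kcal/mol at B3LYP-D3(BJ)/def2-SVP, 13.9 kcal/mol at B3LYP-D3(BJ)/6-31G(d), 15.9 kcal/mol at PBE0-D3(BJ)/def2-TZVP and 18.7 kcal/mol at ωB97M-V/def2-TZVP. Two of these levels can be held against the one that produced the geometries. Set against B3LYP-D3(BJ)/def2-SVP, B3LYP-D3(BJ)/6-31G(d)//B3LYP-D3(BJ)/def2-SVP lowers the barrier, counted from the reactant at its lowest located minimum, by 1.3 kcal/mol, both in electronic energy in the gas phase. Set against B3LYP-D3(BJ)/def2-SVP, PBE0-D3(BJ)/def2-TZVP//B3LYP-D3(BJ)/def2-SVP moves the barrier, counted from the reactant at its lowest located minimum, by 0.7 kcal/mol, which counts as about the same, both in electronic energy in the gas phase. There remains the end of the path. The step has a reaction energy in electronic energy between the minima at the two ends of the path at B3LYP-D3(BJ)/def2-SVP in the gas phase that comes to -29.6 kcal/mol. It also has a reaction energy in electronic energy between the minima at the two ends of the path at ωB97M-V/def2-TZVP//B3LYP-D3(BJ)/def2-SVP in the gas phase that comes to -25.0 kcal/mol.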